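Question: in the reaction `Clc1cccc([C:6]#[N+:1][O-:7])c1.COC(=O)[C:5]#[C:8]C(F)(F)F>>COC(=O)[c:5]1[o:7][n:1][c:6](-c2cccc(Cl)c2)[c:8]1C(F)(F)F`, which bonds change between which atoms, and how high is the barrier of the step?

The ring of atoms in which the bonds change consists of C6, N1 and O7 of the nitrile oxide and C5 and C8 of the alkyne; at the saddle point these five reacting atoms form that ring. As drawn, from left to right, this step is a 1,3-dipolar cycloaddition of a nitrile oxide to an alkyne.

The nitrile oxide is `[O-:7][N+:1]#[C:6]c1cccc(Cl)c1`, a benzene ring with a chlorine atom meta to the carbon that bears C6. C6 is joined by a triple bond to N1, which carries a formal positive charge. N1 is joined by a single bond to O7, which carries a formal negative charge. The alkyne is `COC(=O)[C:5]#[C:8]C(F)(F)F`. Its carbons C5 and C8 share a triple bond, and neither carries a hydrogen. C5 bears the methyl ester group through the carbonyl carbon, and C8 bears the trifluoromethyl group.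

Two bonds form. C6-C8 is the new bond from the nitrile oxide carbon to the alkyne carbon with the trifluoromethyl group. O7-C5 is the new bond from the oxygen to the alkyne carbon with the ester group. C6-N1 drops from a triple bond to a double bond, and C8-C5 drops from a triple bond to a double bond. N1 and O7 are joined by a single bond as drawn on both sides.

The product `COC(=O)[c:5]1[o:7][n:1][c:6](-c2cccc(Cl)c2)[c:8]1C(F)(F)F` has a new five-membered isoxazole ring and carries no formal charge. In it, C6 bears the chlorophenyl group and N1, C8 bears the trifluoromethyl group, and C5 bears the ester group and O7.

Counted from the separated molecules; in this class two molecules meet at the saddle point; all at B3LYP-D3(BJ)/def2-SVP, geometries and harmonic frequencies too, as ideal gases at 298.15 K and 1 atm each. From electronic to Gibbs free energy a barrier adds three changes: zero-point energy, thermal enthalpy, and entropy times minus the temperature. A correction of +14.3 kcal/mol leads from 5.4 kcal/mol in electronic energy to 19.7 kcal/mol in free energy. By itself the entropy term is +14.2 kcal/mol: two molecules that moved freely are one unit at the saddle point, and that motion is now vibration. Over 118 counted reactions of the class: a median of +13.4 kcal/mol, +11.8 kcal/mol to +15.2 kcal/mol for four in five; here it lies inside that range. What to try on a further reaction of the class: add 13.4 kcal/mol, allow a margin of 1.8 kcal/mol; at least four cases in five stayed inside that. Here: 18.8 kcal/mol by the sum, 19.7 kcal/mol by the calculation: 0.9 kcal/mol apart, inside the margin.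

How often such an estimate holds was counted on some computed cases of the class; for further cases it may hold less often.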